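Start with the reaction as drawn, `C[N:2]=[N+:6]=[N-:4].Clc1cccc([C:1]#[CH:8])c1>>C[n:2]1[n:6][n:4][cH:8][c:1]1-c1cccc(Cl)c1`: the two bonds you have to make are N2-C1 and N4-C8. What has to break? As drawn, no bond comes apart. N6-N4 and C1-C8 stay joined, and the three nitrogens and the two alkyne carbons close into the five-membered ring of `C[n:2]1[n:6][n:4][cH:8][c:1]1-c1cccc(Cl)c1`. Walk around that ring and you meet N2, N6, N4, C8 and C1 in turn. Notice where the substituents land: the group on N2 and the aryl ring on C1 stand on neighbouring ring atoms, and C8 keeps its hydrogen.

Now, what changes from member to member? The alkyne `C#Cc1cccc(Cl)c1` stays the same throughout. Only the group on N2 varies, and that group sits directly on a reacting atom. Beside the methyl azide `CN=[N+]=[N-]` you have the ethyl partner `CCN=[N+]=[N-]`, the methoxymethyl partner `COCN=[N+]=[N-]`, the allyl partner `C=CCN=[N+]=[N-]` and the vinyl partner `C=CN=[N+]=[N-]`.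

How would you sort them? Look at the atom bonded to N2. In four of the members it is a saturated carbon. Methyl ends there, while ethyl and methoxymethyl each have a methylene on N2 with one further atom beyond it, carbon in the first and oxygen in the second. Allyl has the same methylene, with a carbon-carbon double bond one carbon out. The vinyl group stands apart, with its double bond starting at the very carbon attached to N2. For the methyl, ethyl, methoxymethyl and allyl members, the reacting atoms form a ring of five atoms at the transition state.

Two questions are open, then. How high is the climb for each group, and what else changes from group to group along with it?

Take the climb. Unless something else is named, barriers are counted from the separated molecules and given in electronic energy, in the gas phase, at ωB97M-V/def2-TZVP//B3LYP-D3(BJ)/def2-SVP. Set the two groups with the simplest drawings side by side, and you get this: the barrier in electronic energy above the separated molecules at ωB97M-V/def2-TZVP//B3LYP-D3(BJ)/def2-SVP in the gas phase for the methyl member, 18.7 kcal/mol, is lower than that for the vinyl member, 19.8 kcal/mol. Ethyl and methoxymethyl make a natural pair, as each has that methylene on N2, and for them the barrier in electronic energy above the separated molecules at ωB97M-V/def2-TZVP//B3LYP-D3(BJ)/def2-SVP in the gas phase for the ethyl member, 18.0 kcal/mol, and that for the methoxymethyl member, 17.6 kcal/mol, are about the same. That leaves the allyl group, where the calculation arrives at a barrier for the allyl member of 18.9 kcal/mol in electronic energy above the separated molecules at ωB97M-V/def2-TZVP//B3LYP-D3(BJ)/def2-SVP in the gas phase. Across the five groups you are looking at a range of 2.2 kcal/mol between the lowest and the highest value of the barrier in electronic energy above the separated molecules at ωB97M-V/def2-TZVP//B3LYP-D3(BJ)/def2-SVP in the gas phase in the series. Beside it stands a range of 1.4 kcal/mol between the lowest and the highest value of the barrier in electronic energy above the separated molecules at B3LYP-D3(BJ)/def2-SVP in the gas phase in the series.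

Does the reaction energy change from group to group along with the barrier? In rising order of the reaction energy in electronic energy between the separate, relaxed molecules of the two sides at ωB97M-V/def2-TZVP//B3LYP-D3(BJ)/def2-SVP in the gas phase: the allyl member, -75.1 kcal/mol, and the methoxymethyl member, -74.8 kcal/mol, and the ethyl member, -74.6 kcal/mol, and the methyl member, -74.5 kcal/mol, about the same; the vinyl member, -70.8 kcal/mol.

Next, look inside the transition state. How far has each new bond come? The bond orders are of Wiberg's kind, in the IAO basis, at B3LYP-D3(BJ)/def2-SVP. The transition state is early in all five members. Take the methyl group as your reference. N2-C1 has covered 20% of the way to its product bond order at the transition state of the methyl member, and N4-C8 has covered 24% of the way to its product bond order. N4-C8 and N2-C1 are about equally far along at the transition state of the methyl member. Turn to the ethyl group: at the transition state of the ethyl member, N4-C8 and N2-C1 are about equally far along. Now the methoxymethyl group: at the transition state of the methoxymethyl member, N4-C8 and N2-C1 are about equally far along.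

What about the two groups that carry a carbon-carbon double bond? N2-C1 has covered 19% of the way to its product bond order at the transition state of the vinyl member, and N4-C8 has covered 25% of the way to its product bond order. N2-C1 has covered 19% of the way to its product bond order at the transition state of the allyl member, and N4-C8 has covered 24% of the way to its product bond order.

What about a plain distance? Take N2-C1, the forming bond at the atom that carries the varied group. The optimised structures have N2-C1 measuring 2.24 Å at the transition state of the methyl member, N2-C1 measuring 2.22 Å at the transition state of the ethyl member and N2-C1 measuring 2.23 Å at the transition state of the methoxymethyl member. The groups with a double bond give N2-C1 measuring 2.25 Å at the transition state of the allyl member and N2-C1 measuring 2.26 Å at the transition state of the vinyl member.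

One question remains: how evenly do the two forming bonds move at the saddle point? The methyl group shows a synchronicity of 0.92 at the transition state of the methyl member. The ethyl group shows a synchronicity of 0.92 at the transition state of the ethyl member. The methoxymethyl group shows a synchronicity of 0.91 at the transition state of the methoxymethyl member. The allyl group shows a synchronicity of 0.88 at the transition state of the allyl member, and the vinyl group shows a synchronicity of 0.87 at the transition state of the vinyl member.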